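The forecaster thought of two very unlike bonds on seeing `C[C:6]1=[N+:9]([O-:1])CCC1.CC(=O)[C:5](C)=[CH2:3]>>CC(=O)[C@:5]1(C)[C@:6]2(C)CCC[N:9]2[O:1][CH2:3]1`.

As drawn, from left to right, this step is a 1,3-dipolar cycloaddition of a nitrone to an alkene.

Partner A is `C[C:6]1=[N+:9]([O-:1])CCC1`, which bears O1, C6 and N9, and partner B is `[CH2:3]=[C:5](C)C(C)=O`, which bears C3 and C5.

Read the drawing as a chemist reads any scheme. Partner A is a five-membered ring holding N9 and C6. N9 carries a formal positive charge, O1 carries a formal negative charge, and C6 carries a methyl group. Partner B has a double bond between C5 and C3. C5 carries a methyl group and the acetyl group, while C3 is the bare methylene end of the alkene. In the product, C6-C5 and O1-C3 are new bonds, and C6-N9 and C5-C3 have each dropped to a single bond. A new five-membered ring closes through O1, N9, C6, C5 and C3, and the old ring stays in place, sharing C6 and N9 with it. Neither C6 nor C5 keeps a hydrogen.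

The forecaster reasoned that C6 and C5 would each become quaternary, and that this would keep C6-C5 long and late to form. It reasoned that O1 would be the electron-rich end of the dipole and C3 the electrophilic end of partner B. It expected O1-C3 to be the electronically favoured bond, and it expected that bond to be considerably more advanced at the transition state. It guessed a length for each bond along those lines, with O1-C3 the shorter of the two. The forecaster argued that two adjacent quaternary centres would cost energy, and that the methyl and acetyl groups would repel one another. Those costs should push the barrier up, and the forecaster guessed its height accordingly. The forecaster concluded that the transition state would be central, since one bond should be fairly advanced and the other still long.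

Now for the calculation. The reacting atoms form a ring of five atoms, in the endo arrangement with respect to the acetyl group, and the carbonyl on C5 is s-cis. The saddle point has a single imaginary frequency of 319i cm-1, and the path has a single stage.

How far apart are the reacting atoms at the top of the pass? Start with the carbon end of the new ring, where the optimised structure has C6-C5 measuring 2.51 Å at the transition state. The forecast of 2.38 Å for C6-C5 came out 0.13 Å too short, which counts as a hit.

Now the oxygen end, where the same structure has O1-C3 measuring 1.69 Å. The forecast of 2.02 Å for O1-C3 came out 0.33 Å too long.

For scale, the new ring closes with C6-C5 measuring 1.62 Å at the product end of the path and O1-C3 measuring 1.43 Å.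

Distances are one gauge and bond orders are a second: the bond orders are of Wiberg's kind, in the IAO basis and the charges are IAO charges, at B3LYP-D3(BJ)/def2-SVP. Taking the two new bonds side by side, the bond order of O1-C3 at the transition state, 0.63, is larger than that of C6-C5, 0.24. The bonds already present in the partners show a C6-N9 bond order of 1.39 at the transition state, a C5-C3 bond order of 1.25 and an N9-O1 bond order of 1.10.

How much of the journey is done at the saddle point? C6-C5 has covered 26% of the way to its product bond order, and O1-C3 has covered 65% of the way to its product bond order. On average the two forming bonds stand at 46% of their change in bond order, with a synchronicity of 0.57 at the transition state. The blind forecast that the transition state would be central holds: this is a central transition state.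

The motion across the pass tells the same kind of thing in another way. C6-C5 makes up 43% of the stretching of the two forming bonds in the imaginary mode, and O1-C3 makes up 57% of the stretching of the two forming bonds in the imaginary mode. Along the path O1-C3 changes before C6-C5.

Next, the frontier orbitals of the two partners. The gap from the HOMO of partner B to the LUMO of partner A at B3LYP-D3(BJ)/def2-SVP, 6.6 eV, is larger than the gap from the HOMO of partner A to the LUMO of partner B at B3LYP-D3(BJ)/def2-SVP, 4.0 eV.

Energy comes at the end, as it does when a chemist weighs up any step. Unless the sentence names something else, read every energy as electronic energy at ωB97M-V/def2-TZVP on geometries from B3LYP-D3(BJ)/def2-SVP in the gas phase and every barrier as measured from the complex of the two partners. Bending each partner into its saddle-point shape has a price. The electronic distortion energy of partner B at B3LYP-D3(BJ)/def2-SVP in the gas phase, 19.6 kcal/mol, is larger than that of partner A, 15.4 kcal/mol. Against those costs stands an electronic interaction energy of -30.2 kcal/mol between the two distorted partners at the transition state at B3LYP-D3(BJ)/def2-SVP in the gas phase. The 15.4 kcal/mol of electronic energy to distort partner A, the 19.6 kcal/mol of electronic energy to distort partner B and the electronic interaction energy of -30.2 kcal/mol between them add up to the barrier of 4.8 kcal/mol in electronic energy above the separated molecules at B3LYP-D3(BJ)/def2-SVP in the gas phase.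

Over the whole step, the calculation reports a reaction energy that comes to -14.5 kcal/mol in electronic energy between the minima at the two ends of the path at ωB97M-V/def2-TZVP//B3LYP-D3(BJ)/def2-SVP in the gas phase.

The question a chemist asks of any step is how high the pass is, and here the answer is a barrier of 15.3 kcal/mol in electronic energy above the complex of the two partners at ωB97M-V/def2-TZVP//B3LYP-D3(BJ)/def2-SVP in the gas phase. The blind forecast of 21.0 kcal/mol for the barrier in electronic energy above the complex of the two partners at ωB97M-V/def2-TZVP//B3LYP-D3(BJ)/def2-SVP in the gas phase came out 5.7 kcal/mol too high.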